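`CC(=O)[C@@]1(C)C[C@:9]2(C)[N:5]=[CH:1][C@H:4]1[N:6]=[N:2]2`

Two bonds have to break here, C9-N2 and C4-N6, and everything else is a change of bond order among atoms that are already joined. The starting material `CC(=O)[C@@]1(C)C[C@:9]2(C)[N:5]=[CH:1][C@H:4]1[N:6]=[N:2]2` is a bridged bicycle. C9 and C4 are the bridgeheads, and three bridges of two atoms each run between them: the nitrogen pair N2-N6, the N5-C1 link, and a methylene joined to the carbon that carries a methyl and an acetyl group. With C9-N2 and C4-N6 broken, N2 and N6 leave as `[N:6]#[N:2]`, and N2-N6 rises to a triple bond. The six-membered ring that remains is `CC(=O)[C@]1(C)[CH:4]=[CH:1][N:5]=[C:9](C)C1`: C9-N5 rises to a double bond, C4-C1 rises to a double bond and C1-N5 drops to a single bond.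

How high is the saddle point on the way to losing nitrogen? How far does that number differ from one level to another, and what becomes of the reaction energy? The saddle point and the minima on both sides were optimised at B3LYP-D3(BJ)/def2-SVP, and each other level here is a single point on those geometries. Unless something else is named, an energy here is an electronic energy at B3LYP-D3(BJ)/def2-SVP in the gas phase, and a barrier is counted from the reactant at its lowest located minimum. Getting over the saddle point costs, in the calculation, a barrier in electronic energy above the reactant at its lowest located minimum at B3LYP-D3(BJ)/def2-SVP in the gas phase that comes to 7.1 kcal/mol. For the overall change from the bicycle to the ring and nitrogen, the computed figure is a reaction energy in electronic energy between the separate, relaxed molecules of the two sides at B3LYP-D3(BJ)/def2-SVP in the gas phase that comes to -33.3 kcal/mol.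

Start with the level that keeps the functional of the geometry's level and changes the basis set. On those geometries the saddle point lies at a barrier in electronic energy above the reactant at its lowest located minimum at B3LYP-D3(BJ)/6-31G(d)//B3LYP-D3(BJ)/def2-SVP in the gas phase that comes to 6.8 kcal/mol. The overall change carries a reaction energy in electronic energy between the separate, relaxed molecules of the two sides at B3LYP-D3(BJ)/6-31G(d)//B3LYP-D3(BJ)/def2-SVP in the gas phase that comes to -31.8 kcal/mol. In electronic energy in the gas phase, the change from B3LYP-D3(BJ)/def2-SVP to B3LYP-D3(BJ)/6-31G(d)//B3LYP-D3(BJ)/def2-SVP moves the barrier, counted from the reactant at its lowest located minimum, by 0.2 kcal/mol, which counts as about the same.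

Now comes a level with a functional and a basis set of its own. Here the saddle point stands at a barrier in electronic energy above the reactant at its lowest located minimum at M06-2X/6-311+G(d,p)//B3LYP-D3(BJ)/def2-SVP in the gas phase that comes to 9.1 kcal/mol. The overall change carries a reaction energy in electronic energy between the separate, relaxed molecules of the two sides at M06-2X/6-311+G(d,p)//B3LYP-D3(BJ)/def2-SVP in the gas phase that comes to -36.8 kcal/mol. In electronic energy in the gas phase, the change from B3LYP-D3(BJ)/def2-SVP to M06-2X/6-311+G(d,p)//B3LYP-D3(BJ)/def2-SVP raises the barrier, counted from the reactant at its lowest located minimum, by 2.1 kcal/mol.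

The next level again has its own functional and basis set. On the same geometries the saddle point lies at a barrier in electronic energy above the reactant at its lowest located minimum at ωB97M-V/def2-TZVP//B3LYP-D3(BJ)/def2-SVP in the gas phase that comes to 10.3 kcal/mol. The overall change carries a reaction energy in electronic energy between the separate, relaxed molecules of the two sides at ωB97M-V/def2-TZVP//B3LYP-D3(BJ)/def2-SVP in the gas phase that comes to -36.6 kcal/mol. In electronic energy in the gas phase, the change from B3LYP-D3(BJ)/def2-SVP to ωB97M-V/def2-TZVP//B3LYP-D3(BJ)/def2-SVP raises the barrier, counted from the reactant at its lowest located minimum, by 3.2 kcal/mol.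

That leaves the level that keeps the basis set of the geometry's level and changes the functional. The saddle point now stands at a barrier in electronic energy above the reactant at its lowest located minimum at ωB97X-D/def2-SVP//B3LYP-D3(BJ)/def2-SVP in the gas phase that comes to 11.8 kcal/mol. For the overall change the calculation has a reaction energy in electronic energy between the separate, relaxed molecules of the two sides at ωB97X-D/def2-SVP//B3LYP-D3(BJ)/def2-SVP in the gas phase that comes to -31.5 kcal/mol. In electronic energy in the gas phase, the change from B3LYP-D3(BJ)/def2-SVP to ωB97X-D/def2-SVP//B3LYP-D3(BJ)/def2-SVP raises the barrier, counted from the reactant at its lowest located minimum, by 4.8 kcal/mol.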